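`CCOC(=O)C[C:4](=[O:7])[CH2:5][SiH3:8]`

The carbonyl carbon C4 of `CCOC(=O)C[C:4](=[O:7])[CH2:5][SiH3:8]` has three neighbours: C5, a methylene carbon that carries a silyl group; an unlabelled methylene carbon that connects to an ethyl ester group; and O7, joined to C4 by a double bond and bearing nothing else. Si8 carries three hydrogens and has C5 as its one heavy neighbour. C5 bears two hydrogens besides C4 and Si8, with no carbon substituent of its own. On the right of the arrow stands `CCOC(=O)C[C:4]([O:7][SiH3:8])=[CH2:5]`: here O7 bears Si8, C4 is joined to C5 by a double bond, and C5 is a methylene end with two hydrogens. As drawn, from left to right, this step is a 1,3-shift of a silyl group from carbon to oxygen.

The step moves Si8 from C5 to O7, two atoms that are both bonded to C4 and have no bond between them. Si8-O7 forms and Si8-C5 breaks. The drawing also changes the bonds at C4: C5-C4 rises to a double bond and C4-O7 drops to a single bond. O7 has one neighbour on the left and two on the right, whereas C5 has four on the left and three on the right. C4 has three neighbours on both sides, and Si8 has four on both sides, three of them hydrogens. The ester group is attached to none of the four labelled atoms: one methylene carbon separates C4 from the ester carbonyl carbon. That methylene carbon, the ester carbonyl group and the ethoxy group are drawn alike on both sides. The reactant therefore holds two carbonyl groups, a ketone at C4 and the ester, and the product holds the ester carbonyl group alone. The product is the silyl ether of an enol. Nothing enters or leaves: both structures hold the same atoms, and neither carries a formal charge.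

Energies are electronic, at B3LYP-D3(BJ)/def2-SVP in the gas phase, counted from the minimum at the reactant end of the path; how far a bond has come means the share made of its change in Wiberg bond order between the path's two ends. The barrier comes to 32.0 kcal/mol, the reaction energy to -6.2 kcal/mol. At the saddle point Si8-O7 measures 1.94 Å (bond order 0.44) and Si8-C5 measures 2.25 Å (bond order 0.41). There the two forming and breaking bonds have come 54% of their way on the mean; in its class, 171 steps computed alike, the median is 54% and eight of ten lie between 52% and 55%: this step lies at that median. Up to a reaction energy of -7.8 kcal/mol, their median, these steps make up the more downhill half, with saddle points at a median of 53%; the other half at 55%: in this class the bonds have come less far at the saddle points of the more downhill steps; this step is of the less downhill half. Three classes, computed alike and ordered by their median reaction energies, each with that median and, behind it, the median of how far the bonds have come at its saddle points: 376 steps of the kind a retro-Diels-Alder loss of dinitrogen from the bicyclic adduct of an azine and an alkene: -35.3 kcal/mol, 39%; 235 steps of the kind a transfer of two hydrogens from an amine borane to a carbonyl group: -17.5 kcal/mol, 38%; this step's own class, 171 steps: -7.8 kcal/mol, 54%. On a next step of this step's class allow for 2 points to either side of the class's median: eight of ten or more of its steps lie within that; less far the more downhill that next step is.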